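`C[C:7](O)=[O:2].O[CH2:5][CH2:9][NH2:6]`

A ring of six reacting atoms, C7, O2, H6, N6, C9 and C5, carries every bond change at the saddle point of `C[C:7](O)=[O:2].O[CH2:5][CH2:9][NH2:6]>>C[C:7](O)([OH:2])[CH2:5]O.[NH:6]=[CH2:9]`. The steps classed with this one are steps that start from two molecules, taken from a public data set and computed anew; they share one pattern of bonds with it: a carbon-carbon bond forms, a hydrogen-oxygen bond forms, a carbon-carbon bond breaks, a hydrogen-nitrogen bond breaks, a carbon-nitrogen single bond becomes a double bond and a carbon-oxygen double bond becomes a single bond. Membership goes by the changing bonds and by which of them share an atom, not by what else the molecules bear; the largest member has 10 non-hydrogen atoms. One partner, `C[C:7](=[O:2])O`, is acetic acid. Its carbonyl carbon C7 bears a methyl group and a hydroxyl group besides the double bond to O2. The other partner, `[NH2:6][CH2:9][CH2:5]O`, is ethanolamine, a chain of two methylene carbons. C5 bears the hydroxyl group and two hydrogens, C9 bears the amino nitrogen N6 and two hydrogens, and H6 is one of the two hydrogens on N6. The C5-C9 bond breaks, and C5 is joined to the carbonyl carbon as the C5-C7 bond forms. At the nitrogen, the N6-H6 bond breaks, and H6 is taken up by the carbonyl oxygen as the H6-O2 bond forms. The C7-O2 bond drops to a single bond, and the C9-N6 bond rises to a double bond. In the triol `C[C:7](O)([OH:2])[CH2:5]O`, C7 now bears the methyl group, two hydroxyl groups and the hydroxymethyl carbon C5. C9 and N6 stand apart as the imine `[CH2:9]=[NH:6]`, methanimine, in which N6 bears one hydrogen and C9 bears two. The two barriers told here count from the separated molecules; in this class two molecules meet at the saddle point; all at B3LYP-D3(BJ)/def2-SVP, geometries and harmonic frequencies too, as ideal gases at 298.15 K and 1 atm each. A Gibbs free energy of activation adds to the electronic barrier the changes in zero-point energy, thermal enthalpy and, times minus the temperature, entropy. For this step the calculation gives 69.4 kcal/mol in electronic energy and 81.7 kcal/mol in free energy: its correction is +12.3 kcal/mol. Taken alone the entropy term amounts to +14.0 kcal/mol; joining two freely moving molecules into one unit at the saddle point trades translation and rotation for vibration. +11.3 kcal/mol is the median correction over 92 of the class's steps, and +9.6 kcal/mol to +12.6 kcal/mol holds four in five of them; the step told here lies inside that range. Adding 11.3 kcal/mol to the electronic barrier of each of these steps gave the one in free energy to within 1.7 kcal/mol in at least four cases in five: the margin to keep. Here: 80.7 kcal/mol by the sum, 81.7 kcal/mol by the calculation: 1.0 kcal/mol apart, inside the margin. This step's electronic barrier is better taken from ωB97M-V/def2-TZVP, which on the same geometries gives 80.5 kcal/mol.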